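Question: in the step `COc1cccc([C:4](=O)[O:1]/[CH:8]=[CH:9]\[CH:5]=[N:2]\C)c1>>COc1cccc([C:4](=O)[N:2](C)/[CH:5]=[CH:9]\[CH:8]=[O:1])c1`, which bonds change between the labelled atoms, and what does the calculation give for its barrier?

The step drawn here, read from left to right, is a 1,5-shift of an acyl group from oxygen to nitrogen.

N2-C4 forms and O1-C4 breaks. Four further bonds change order along the chain that links O1 to N2, a chain of five atoms: O1, C8, C9, C5 and N2. C5-C9 rises to a double bond and C8-O1 rises to a double bond. N2-C5 drops to a single bond and C9-C8 drops to a single bond.

The reactant is an enol ester at one end of the chain and an imine at the other. C4 is the carbonyl carbon of the ester group: it bears a doubly bonded oxygen, a benzene ring and O1. That benzene ring carries a methoxy group meta to C4, and none of the changing bonds lies in the ring or in the methoxy group. O1 is bonded to C4 and C8. C8 and C9 are joined by a double bond, each of them bears one hydrogen, and O1 and C5 stand cis across that double bond. C5 bears one hydrogen and is doubly bonded to N2, whose methyl group stands trans to C9.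

The product is a tertiary amide: N2 now bears C4, the methyl group and C5. C5 and C9 share the new double bond, with N2 and C8 cis across it, and C8 is an aldehyde carbon with O1 as its carbonyl oxygen.

Counted from the reactant at its lowest located minimum: electronic energies, gas phase, geometries from B3LYP-D3(BJ)/def2-SVP throughout.

From B3LYP-D3(BJ)/def2-SVP to ωB97M-V/def2-TZVP this step's barrier goes from 12.9 kcal/mol to 13.4 kcal/mol: by +0.5 kcal/mol.

Among the 64 steps of its class computed alike the median move is +2.3 kcal/mol; between +1.1 kcal/mol and +3.1 kcal/mol lie eight of ten: this step lies under the lower end of that span.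

Add the class's median to a barrier at B3LYP-D3(BJ)/def2-SVP: in eight of ten or more of these steps the sum lay within 1.2 kcal/mol of the barrier at ωB97M-V/def2-TZVP; on a next step of the class allow for as much.

On this step itself 12.9 kcal/mol with the median added gives 15.2 kcal/mol, 1.8 kcal/mol from the 13.4 kcal/mol at ωB97M-V/def2-TZVP: outside that allowance.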